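Start with the drawing: `N#CC[N:7]=[N+:5]=[N-:9].CC(=O)OCC[C:2]#[CH:1]>>CC(=O)OCC[c:2]1[n:9][n:5][n:7](CC#N)[cH:1]1`. N7 of the azide carries a methylene that bears a cyano group, N5 is the middle nitrogen, and N9 is the bare end of the chain. On the alkyne, C1 carries only its hydrogen. C2 carries a two-carbon chain that ends in the oxygen of the ester group. Two bonds form, N7-C1 and N9-C2. The product has a five-membered ring of three nitrogens and two carbons. As drawn, from left to right, this step is a 1,3-dipolar cycloaddition of an azide to an alkyne.

From the structures, the forecaster reasoned that both partners had to bend strongly on the way to the saddle point. It thought that charge transfer would give little help. The forecaster expected the remote ester group to have only a mild effect. The forecaster thought the cyano group would lower the barrier only marginally. It reasoned that placing N7 on the terminal carbon C1 would lower it slightly as well. The forecaster expected the reaction to release energy, since two pi bonds would be traded for two new sigma bonds and the high-energy azide would be lost. It judged that these substituents would change that very little.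

For the climb itself, unless something else is named, barriers are counted from the separated molecules and given in electronic energy, in the gas phase, at ωB97M-V/def2-TZVP//B3LYP-D3(BJ)/def2-SVP. The calculation gives a barrier of 17.1 kcal/mol in electronic energy above the separated molecules at ωB97M-V/def2-TZVP//B3LYP-D3(BJ)/def2-SVP in the gas phase. The blind forecast of 24.0 kcal/mol for the barrier in electronic energy above the separated molecules at ωB97M-V/def2-TZVP//B3LYP-D3(BJ)/def2-SVP in the gas phase proved 6.9 kcal/mol too high.

Zero-point energy comes in next, with a barrier of 18.4 kcal/mol in electronic energy with zero-point energy above the separated molecules at ωB97M-V/def2-TZVP//B3LYP-D3(BJ)/def2-SVP in the gas phase. The enthalpy of activation is the heat content of the saddle point minus that of the separated molecules, with vibrations and thermal motion counted in. Here the calculation has a barrier of 17.6 kcal/mol in enthalpy above the separated molecules at ωB97M-V/def2-TZVP//B3LYP-D3(BJ)/def2-SVP in the gas phase. Free energy comes next, with a barrier of 32.5 kcal/mol in free energy (harmonic, 1 atm) above the separated molecules at ωB97M-V/def2-TZVP//B3LYP-D3(BJ)/def2-SVP in the gas phase. Changing the standard state leaves a barrier of 30.6 kcal/mol in free energy (harmonic, 1 M) above the separated molecules at ωB97M-V/def2-TZVP//B3LYP-D3(BJ)/def2-SVP in the gas phase. Treating the low modes separately yields a barrier of 32.7 kcal/mol in free energy (low modes after Grimme, 1 atm) above the separated molecules at ωB97M-V/def2-TZVP//B3LYP-D3(BJ)/def2-SVP in the gas phase. That treatment with the other standard state yields a barrier of 30.8 kcal/mol in free energy (low modes after Grimme, 1 M) above the separated molecules at ωB97M-V/def2-TZVP//B3LYP-D3(BJ)/def2-SVP in the gas phase.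

Now the same structures at other levels. On the geometries optimised at B3LYP-D3(BJ)/def2-SVP, the saddle point's and those of the minima on both sides, the barrier in electronic energy above the separated molecules in the gas phase comes to 10.3 kcal/mol at B3LYP-D3(BJ)/def2-SVP, 9.1 kcal/mol at B3LYP-D3(BJ)/6-31G(d), 15.8 kcal/mol at B3LYP-D3(BJ)/def2-TZVP, 15.4 kcal/mol at PBE0-D3(BJ)/def2-TZVP and 17.1 kcal/mol at ωB97M-V/def2-TZVP. Taken one at a time, with B3LYP-D3(BJ)/def2-SVP as the reference, B3LYP-D3(BJ)/6-31G(d)//B3LYP-D3(BJ)/def2-SVP gives a barrier, counted from the separated molecules, that is 1.2 kcal/mol lower, in electronic energy in the gas phase. In the same way, with B3LYP-D3(BJ)/def2-SVP as the reference, B3LYP-D3(BJ)/def2-TZVP//B3LYP-D3(BJ)/def2-SVP gives a barrier, counted from the separated molecules, that is 5.5 kcal/mol higher, in electronic energy in the gas phase. Likewise, with B3LYP-D3(BJ)/def2-SVP as the reference, PBE0-D3(BJ)/def2-TZVP//B3LYP-D3(BJ)/def2-SVP gives a barrier, counted from the separated molecules, that is 5.1 kcal/mol higher, in electronic energy in the gas phase.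

Solvent comes last. The barrier, counted from the separated molecules, rises by 5.5 kcal/mol on the way from the gas phase into a conductor-like polarizable continuum model of acetonitrile, at B3LYP-D3(BJ)/def2-SVP, in electronic energy. With the second model of that solvent, the barrier, counted from the separated molecules, rises by 4.1 kcal/mol on the way from the gas phase into the SMD (solvation model based on density) continuum model of acetonitrile, at B3LYP-D3(BJ)/def2-SVP, in electronic energy. For the other solvent, the barrier, counted from the separated molecules, rises by 3.0 kcal/mol on the way from the gas phase into a conductor-like polarizable continuum model of toluene, at B3LYP-D3(BJ)/def2-SVP, in electronic energy. With its second model, the barrier, counted from the separated molecules, rises by 1.6 kcal/mol on the way from the gas phase into the SMD (solvation model based on density) continuum model of toluene, at B3LYP-D3(BJ)/def2-SVP, in electronic energy.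

Where does the step lead? The step has a reaction energy that comes to -62.7 kcal/mol in electronic energy between the minima at the two ends of the path at B3LYP-D3(BJ)/def2-SVP in the gas phase. It also has a reaction energy that comes to -65.1 kcal/mol in electronic energy between the minima at the two ends of the path at ωB97M-V/def2-TZVP//B3LYP-D3(BJ)/def2-SVP in the gas phase. The calculation adds a reaction energy that comes to -74.8 kcal/mol in electronic energy between the separate, relaxed molecules of the two sides at ωB97M-V/def2-TZVP//B3LYP-D3(BJ)/def2-SVP in the gas phase. The blind forecast of -62.0 kcal/mol for the reaction energy in electronic energy between the separate, relaxed molecules of the two sides at ωB97M-V/def2-TZVP//B3LYP-D3(BJ)/def2-SVP in the gas phase proved 12.8 kcal/mol too high.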